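What is the barrier of the step `Clc1cccc([C:3]#[N+:7][O-:4])c1.CS[CH:1]=[CH2:2]>>CS[C@H:1]1[C:3](c2cccc(Cl)c2)=[N:7][O:4][CH2:2]1`, and how far does it differ from one setting of the calculation to the next?

The ring of five atoms in which the bonds change at the transition state runs C3, N7, O4, C2, C1 and back to C3. Three of these atoms belong to the nitrile oxide `[O-:4][N+:7]#[C:3]c1cccc(Cl)c1`, in which C3 carries the chlorophenyl ring and is triple-bonded to N7, while N7 is single-bonded to O4. The chlorine stands meta to C3 on that aromatic ring. As drawn, N7 bears a formal plus charge and O4 a formal minus charge. The other two atoms belong to the alkene `[CH2:2]=[CH:1]SC`: C1 carries the methylthio group and one hydrogen, and C2 is the methylene end of the C1-C2 double bond.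

Two bonds must form to join the two molecules. C3-C1 forms between the nitrile carbon and the sulfur-bearing carbon, and O4-C2 forms between the oxygen and the methylene end. C1-C2 drops to a single bond, and C3-N7 drops to a double bond. The O4-N7 link is drawn as a single bond on both sides of the arrow.

The product `CS[C@@H:1]1[CH2:2][O:4][N:7]=[C:3]1c1cccc(Cl)c1` holds a five-membered ring of one oxygen, one nitrogen and three carbons. In it C3 keeps the chlorophenyl ring, and C1 keeps the methylthio group and is a stereocentre with the configuration drawn. Neither formal charge remains in the drawn product.

Each number in a solvent rests on single points at the gas-phase geometries, in electronic energy at B3LYP-D3(BJ)/def2-SVP, and is set against the gas phase; the barrier is counted from the complex of the two partners; up to 0.5 kcal/mol counts as about the same. For this saddle point the calculation gives a barrier of 20.0 kcal/mol in the gas phase. In the conductor-like model acetonitrile raises the barrier by 0.2 kcal/mol and toluene raises it by 0.1 kcal/mol: both count as about the same as in the gas phase. In SMD acetonitrile leaves the barrier unchanged to the tenth of a kcal/mol and toluene raises it by 0.3 kcal/mol: both count as about the same as in the gas phase. Which of the two continuum models is used, the conductor-like one or SMD, moves the barrier by no more than 0.5 kcal/mol for either solvent. By charge is meant the IAO charge. The labelled atoms are C3, N7 and O4 of the nitrile oxide and C1 and C2 of the alkene: C3-C1 and O4-C2 form, C3-N7 drops to a double bond, and C1-C2 drops to a single bond. The labelled atoms bear 0.25 e less charge, whatever its sign, at the transition state than at the reactant end of the path. In every 100 steps computed alike whose labelled atoms bear over 0.10 e less charge, signs aside, at the transition state, acetonitrile in the conductor-like model lowers the barrier in 31, raises it in 33 and leaves it about the same in 36: this step belongs to the 36 with about the same barrier; in SMD acetonitrile leaves this step's barrier about the same.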